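`COc1cccc(-c2cccc[c:1]2[N+:6]#[C-:5])c1`

The bond to be made is C1-C5 and the bond to be broken is C1-N6, and the reaction has to be written down before anything else is said about them: `COc1cccc(-c2cccc[c:1]2[N+:6]#[C-:5])c1>>COc1cccc(-c2cccc[c:1]2[C:5]#[N:6])c1`. As drawn, from left to right, this step is a rearrangement of an isocyanide to a nitrile.

What can be read off the drawing alone? The molecule has two benzene rings joined by one bond. C1 is a ring carbon next to the carbon that carries the second ring. On that second ring a methoxy group stands meta to the link between the rings, and both the group and the link appear unchanged on the two sides of the arrow. In the reactant, C1 is bonded to N6, N6 carries a formal positive charge, and C5 is the terminal atom with a formal negative charge. In the product, C1 is bonded to C5, N6 is the terminal atom, and neither atom carries a formal charge. N6 and C5 are joined by a triple bond on both sides. So the same two atoms hang on the same ring carbon in both structures, turned end for end.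

What has to be known beyond that? Four things. Where along the path does the transition state lie? How high is the barrier? Do the two bonds change together or one after the other? Is there any stop between the two ends? The drawing answers none of these, and each claim will need a number behind it.

Two conventions come with those numbers. Throughout, energies are given in electronic energy at B3LYP-D3(BJ)/def2-SVP in the gas phase, unless something else is named, and a barrier is counted from the minimum at the reactant end of the path. Also, the bond orders are of Wiberg's kind, in the IAO basis.

Start the walk at C1, where two distances are to be watched, the one to C5 and the one to N6, each with its bond order. In the calculation, 3% into the stretch of the path in which the bonds change, the electronic energy at B3LYP-D3(BJ)/def2-SVP in the gas phase stands at 20.6 kcal/mol above the minimum at the reactant end of the path; C1-C5 is 2.27 Å long (bond order 0.06), C1-N6 is 1.43 Å long (0.96).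

The next thing to establish is the location of the pass. The transition state comes at 63% of the stretch of the path in which the bonds change, and judged by how far the bond changes have come, the transition state is late. A claim like that needs a structure behind it. The same two distances at C1 are the ones to inspect at the top. There, 63% into the stretch of the path in which the bonds change, the electronic energy at B3LYP-D3(BJ)/def2-SVP in the gas phase stands at 42.6 kcal/mol above the minimum at the reactant end of the path; C1-C5 is 1.64 Å long (bond order 0.69), C1-N6 is 1.79 Å long (0.45).

What does it cost to reach that point? The calculation gives a barrier in electronic energy above the minimum at the reactant end of the path at B3LYP-D3(BJ)/def2-SVP in the gas phase that comes to 42.6 kcal/mol. Beside that figure stands a barrier in electronic energy above the minimum at the reactant end of the path at ωB97M-V/def2-TZVP//B3LYP-D3(BJ)/def2-SVP in the gas phase that comes to 37.3 kcal/mol.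

Now the question of sequence. Each bond has its own mark on the stretch, and a careful reader takes the two marks one at a time. C1-C5 reaches half of its change at 53% of the stretch of the path in which the bonds change. C1-N6 reaches half of its change at 57% of that stretch.

That leaves the question of a stop between the two ends. The path runs in one stage.

One more inspection of the same two distances remains. Beyond the pass, 97% into the stretch of the path in which the bonds change, the electronic energy at B3LYP-D3(BJ)/def2-SVP in the gas phase stands at 22.2 kcal/mol above the minimum at the reactant end of the path; C1-C5 is 1.49 Å long (bond order 0.99), C1-N6 is 2.21 Å long (0.05). At 97% of that stretch the path is not yet at its end: the energy there lies 41.6 kcal/mol above the minimum at the product end of the path. The step has a -19.4 kcal/mol reaction energy in electronic energy between the minima at the two ends of the path at B3LYP-D3(BJ)/def2-SVP in the gas phase.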